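The reactant `[OH:7][C@H:6]1[C@H]2[C@H]3[CH2:4][C@@H:9]1N23` is a compact cage built around one nitrogen atom. C6 carries the hydroxyl group, made of O7 and H7, and is bonded to C9, a ring carbon that sits next to the nitrogen. C9 in turn is bonded to C4, the only methylene carbon of the cage, which bears H4. The six atoms H7, O7, C6, C9, C4 and H4 thus make a chain whose two ends are hydrogens. The products are dihydrogen, `[H][H]`, and the aldehyde `[O:7]=[CH:6][C@H]1[C@H]2[CH:4]=[CH:9]N21`. Between the two drawings three bonds break, O7-H7, C4-H4 and C6-C9, and one bond, H7-H4, forms. O7-C6 rises to a double bond, giving the aldehyde group, and C4-C9 rises to a double bond next to the nitrogen. With H7-H4 added, the chain becomes the ring of six reacting atoms at the transition state. What do the four distances look like there? How far has each bond changed, and how high is the barrier?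

Bond orders (Wiberg, IAO basis) and IAO charges are ours, at B3LYP-D3(BJ)/def2-SVP on the geometries of the data set of Grambow, Pattanaik and Green, as is any energy named at that level. The saddle point and the energies at ωB97X-D3/def2-TZVP are that set's own: electronic energies with zero-point energy in the gas phase, each side as the set optimised it, the molecules of a side together as one complex. The set checked that the motion of the imaginary mode fits the bonds that change, and it reports no path followed down from the saddle point.

The optimised saddle point shows H7-H4 at 0.85 Å and C4-H4 at 1.63 Å and C6-C9 at 2.06 Å and O7-H7 at 1.43 Å at the transition state. For scale, the reactant has a C4-H4 distance of 1.09 Å in the reactant, a C6-C9 distance of 1.53 Å and an O7-H7 distance of 0.96 Å, and the product side shows an H7-H4 distance of 0.75 Å in the products' complex. The two bonds that give up a hydrogen can be set side by side: at the transition state, C4-H4 and O7-H7 are about equally far along. In shares of the change, C4-H4 stands at 69% of its change in bond order at the transition state, and O7-H7 stands at 69% of its change in bond order. For the other two bonds, H7-H4 stands at 59% of its change in bond order, and C6-C9 stands at 59% of its change in bond order. The two bonds drawn double in the aldehyde come out with a bond order of 1.41 for C4-C9 and a bond order of 1.53 for O7-C6. Does the saddle point look like the reactant or like the products? Over the ring, the four forming and breaking bonds have made 64% of their change in bond order on average at the transition state, and the transition state is late. Do the two hydrogens differ in charge? H7 carries a charge of 0.34 e on H7 in the reactant and a charge of 0.14 e on H7 at the transition state. H4 carries a charge of 0.13 e on H4 in the reactant and a charge of -0.04 e on H4 at the transition state. Now the energies. The calculation finds a barrier of 82.4 kcal/mol above the reactant. The two sides are set apart by a 35.0 kcal/mol reaction energy. The back reaction, in which dihydrogen adds to the aldehyde, has a reverse barrier of 47.5 kcal/mol above the products' complex.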